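On the boron side, `[BH3-:1][NH3+:7]` has B1 bonded to three hydrogens, H1 among them, and to N7, which also carries three hydrogens, H7 among them. As drawn, B1 bears a formal negative charge and N7 a formal positive one. On the other side, `CC[C:3](C(F)F)=[O:4]` has the carbonyl carbon C3 double-bonded to O4 and bearing an ethyl group and a difluoromethyl group. Both fluorines stand on the carbon bonded to C3, and no ring is drawn anywhere.

The full step is `[BH3-:1][NH3+:7].CC[C:3](C(F)F)=[O:4]>>[BH2:1][NH2:7].CC[C@@H:3](C(F)F)[OH:4]`. The step drawn here, read from left to right, is a transfer of two hydrogens from an amine borane to a carbonyl group. Read off the drawing, H1 leaves B1 for C3 and H7 leaves N7 for O4. Two bonds form, H1-C3 and H7-O4, and two break, B1-H1 and H7-N7. The two hydrogens start on neighbouring atoms, B1 and N7, and end on neighbouring atoms, C3 and O4. C3-O4 drops to a single bond. C3 then holds four different groups: ethyl, difluoromethyl, hydroxyl and the former H1. The other product, `BN`, is drawn with no formal charges.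

The path can now be followed from the reactant end. By bond order is meant the Wiberg bond order in the IAO basis. Unless something else is named, an energy here is an electronic energy at B3LYP-D3(BJ)/def2-SVP in the gas phase, and a barrier is counted from the complex of the two partners. The atoms to watch are H1 and H7, with the four bonds that they gain or lose. At 1% of the stretch of the path in which the bonds change the electronic energy at B3LYP-D3(BJ)/def2-SVP in the gas phase is 2.5 kcal/mol above the complex of the two partners, with H7-O4 at 1.76 Å (bond order 0.08), H1-C3 at 2.05 Å (0.06), H7-N7 at 1.04 Å (0.82), B1-H1 at 1.23 Å (0.89).

Where does the transition state lie? The transition state comes at 42% of the stretch of the path in which the bonds change. Judged by how far the bond changes have come at the transition state, 36% on average (under 40% early, over 60% late), the transition state is early; the per cent of the stretch says where it lies on the way, which is another measure. How high does the path reach? The calculation finds a 7.1 kcal/mol barrier in electronic energy above the complex of the two partners at B3LYP-D3(BJ)/def2-SVP in the gas phase. Beside it stands a 10.6 kcal/mol barrier in electronic energy above the complex of the two partners at ωB97M-V/def2-TZVP//B3LYP-D3(BJ)/def2-SVP in the gas phase. The path has a single stage.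

Do H7-O4 and H7-N7 change one after the other or as a pair? Along the path H7-O4 and H7-N7 change together. H7-O4 is half changed at 49% of the stretch of the path in which the bonds change, and H7-N7 is half changed at 49% of that stretch. Which of the two bonds at H1 has come further at the transition state? B1-H1 and H1-C3 are about equally far along at the transition state.

The bonds at H1 and H7 come up once more here. At 50% of the stretch of the path in which the bonds change the electronic energy at B3LYP-D3(BJ)/def2-SVP in the gas phase is 5.0 kcal/mol above the complex of the two partners, with H7-O4 at 1.22 Å (bond order 0.45), H1-C3 at 1.26 Å (0.58), H7-N7 at 1.28 Å (0.44), B1-H1 at 1.47 Å (0.35). At 50% of that stretch the path is not yet at its end: the energy there lies 26.3 kcal/mol above the minimum at the product end of the path. The step as a whole carries a -21.3 kcal/mol reaction energy in electronic energy between the minima at the two ends of the path at B3LYP-D3(BJ)/def2-SVP in the gas phase.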